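Take the drawn reaction, `CC[C:8]#[N+:3][CH2-:7].FC(F)(F)[C:9]#[CH:6]>>CC[C:8]1=[N:3][CH2:7][CH:6]=[C:9]1C(F)(F)F`, and list the bonds: C8-C9 and C7-C6 have to be made, and no bond has to break outright. C8-N3 drops from a triple to a double bond, and C9-C6 drops from a triple to a double bond as well. The link between N3 and C7 is drawn single on both sides of the arrow, with a formal plus on N3 and a formal minus on C7 at the left, and no formal charge anywhere at the right.

Now the partners. `[CH2-:7][N+:3]#[C:8]CC` offers a chain of three atoms: C7, a methylene end with two hydrogens; N3 in the middle; and C8, which carries an ethyl group. `[CH:6]#[C:9]C(F)(F)F` is a terminal alkyne: C6 carries the one hydrogen, and C9 carries the trifluoromethyl group. The alkyne has two different ends, so two orientations can be drawn; the one here joins C8 to C9 and C7 to C6.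

Walk round the product, `CC[C:8]1=[N:3][CH2:7][CH:6]=[C:9]1C(F)(F)F`: C8, N3, C7, C6, C9 and back to C8, a five-membered ring. C8 keeps the ethyl group and has its double bond to N3, C9 keeps the trifluoromethyl group and has its double bond to C6, and C7 is a ring methylene between N3 and C6. The ethyl and trifluoromethyl groups end up on neighbouring ring carbons. No hydrogen moves: C7 still has two and C6 still has one. Every atom of both partners ends up in the product, with nothing to separate off.

At the saddle point the reacting atoms form a ring of five atoms. How high is the barrier to reach it?

Each number in a solvent rests on single points at the gas-phase geometries, in electronic energy at B3LYP-D3(BJ)/def2-SVP, and is set against the gas phase; the barrier is counted from the complex of the two partners; up to 0.5 kcal/mol counts as about the same. The calculation gives this step a barrier of 1.6 kcal/mol in the gas phase. With the conductor-like model, acetonitrile lowers the barrier by 0.1 kcal/mol; toluene lowers it by 0.1 kcal/mol: both count as about the same as in the gas phase. With SMD, acetonitrile lowers the barrier by 0.1 kcal/mol; toluene leaves it unchanged to the tenth of a kcal/mol: both count as about the same as in the gas phase. Which of the two continuum models is used, the conductor-like one or SMD, moves the barrier by no more than 0.5 kcal/mol for either solvent. Charges are IAO charges. The labelled atoms are C7, N3 and C8 of the three-atom chain and C6 and C9 of the alkyne; at them C8-C9 and C7-C6 form, C8-N3 drops to a double bond, C9-C6 drops to a double bond, and C7-N3 stays drawn single. At the transition state the labelled atoms bear about as much charge, signs aside, as at the reactant end of the path. Of every 100 steps computed alike whose labelled atoms bear about as much charge, signs aside, at the transition state, acetonitrile in the conductor-like model lowers the barrier in 51, leaves it about the same in 33 and raises it in 16: this step is one of the 33 with about the same barrier; in SMD acetonitrile leaves this step's barrier about the same.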